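The molecule `C[C:4](=[O:1])[N:8](C)[SiH2:9]c1ccco1` carries its silicon, Si9, on the amide nitrogen N8. Si9 also bears two hydrogens and a 2-furyl group, while N8 bears a methyl group and the acetyl carbon C4, which is double-bonded to O1. The step as drawn is `C[C:4](=[O:1])[N:8](C)[SiH2:9]c1ccco1>>C/[C:4]([O:1][SiH2:9]c1ccco1)=[N:8]\C`. Si9-O1 forms and Si9-N8 breaks; N8-C4 rises to a double bond and C4-O1 drops to a single bond.

The second member, `C[C:4](=[O:1])[N:8](C)[SiH2:9]C1CCCC1`, differs in one group: a cyclopentyl group stands on Si9 in place of the 2-furyl group. The acetyl group and the methyl group on N8 are the same in both. The varied group therefore sits directly on the atom that gains one bond and loses another.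

The forecaster pictured silicon expanding its coordination at the transition state. The forecaster reasoned that a more electron-poor silicon would bear this expansion at less cost. It expected the 2-furyl group to withdraw electrons from silicon by induction. It reasoned that the cyclopentyl group would donate electron density into silicon and work against the expanded coordination. It concluded that the 2-furyl member should have the lower barrier, and it guessed a size for the gap.

The setting, unless another is named: electronic energy, ωB97M-V/def2-TZVP//B3LYP-D3(BJ)/def2-SVP, the gas phase, with a barrier measured from the minimum at the reactant end of the path. The sign of the effect: the blind forecast that the 2-furyl member would have the lower barrier holds: the barrier in electronic energy above the minimum at the reactant end of the path at ωB97M-V/def2-TZVP//B3LYP-D3(BJ)/def2-SVP in the gas phase for the 2-furyl member, 11.8 kcal/mol, is lower than that for the cyclopentyl member, 13.2 kcal/mol. The blind forecast of 3.0 kcal/mol for the gap by which the 2-furyl member would lie below the other, both barriers taken in electronic energy above the minimum at the reactant end of the path at ωB97M-V/def2-TZVP//B3LYP-D3(BJ)/def2-SVP in the gas phase, came out 1.6 kcal/mol too large, which counts as a hit. Put as a difference between the two members, the barrier in electronic energy above the minimum at the reactant end of the path at ωB97M-V/def2-TZVP//B3LYP-D3(BJ)/def2-SVP in the gas phase of the 2-furyl member lies 1.4 kcal/mol below that of the cyclopentyl member.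

For the bonds at the transition state, by bond order is meant the Wiberg bond order in the IAO basis, at B3LYP-D3(BJ)/def2-SVP. The transition state is central in both members. Of the two bonds at Si9, the one to ask about next is the breaking bond, Si9-N8. Si9-N8 at the transition state of the 2-furyl member, 1.98 Å, is shorter than that bond at the transition state of the cyclopentyl member, 2.02 Å, and the share of its change in bond order that Si9-N8 has made at the transition state of the 2-furyl member, 39%, is smaller than that at the transition state of the cyclopentyl member, 45%. Then comes the forming bond, Si9-O1. The two members are about the same in the Si9-O1 distance and the share of its change in bond order that Si9-O1 has made, all at the transition state.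

Each path ends at its product, `C/[N:8]=[C:4](\C)[O:1][SiH2:9]c1ccco1` for the 2-furyl member and `C/[N:8]=[C:4](\C)[O:1][SiH2:9]C1CCCC1` for the cyclopentyl member. In each, Si9 sits on O1 and C4 is double-bonded to N8. The reaction energy in electronic energy between the minima at the two ends of the path at ωB97M-V/def2-TZVP//B3LYP-D3(BJ)/def2-SVP in the gas phase for the cyclopentyl member, 4.8 kcal/mol, and that for the 2-furyl member, 4.0 kcal/mol, are about the same.

One further comparison concerns the level used for the geometries and frequencies. The 2-furyl member has a 14.1 kcal/mol barrier in electronic energy above the minimum at the reactant end of the path at B3LYP-D3(BJ)/def2-SVP in the gas phase for the 2-furyl member. The cyclopentyl member has a 15.4 kcal/mol barrier in electronic energy above the minimum at the reactant end of the path at B3LYP-D3(BJ)/def2-SVP in the gas phase for the cyclopentyl member.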